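`COC(=O)[N-:5][N+:7](C)=[CH2:6].Fc1ccc([C:4]#[CH:8])cc1>>COC(=O)[N:5]1[N:7](C)[CH2:6][C:4](c2ccc(F)cc2)=[CH:8]1`

`COC(=O)[N-:5][N+:7](C)=[CH2:6].COB(OC)[C:4]#[CH:8]>>COB(OC)[C:4]1=[CH:8][N:5](C(=O)OC)[N:7](C)[CH2:6]1`

Each of the two reactions drawn here, read from left to right, is a 1,3-dipolar cycloaddition of an azomethine imine to an alkyne.

The single change between the two structures is the group on C4 of the alkyne: the 4-fluorophenyl member carries a benzene ring bonded to C4 through one ring carbon, with fluorine on the ring carbon opposite, and the dimethoxyboryl member carries a boron atom bonded to C4 and to two methoxy groups. The azomethine imine is one and the same molecule in both members. Its chain of three atoms runs from N5, formally negative and bearing a methoxycarbonyl group, through N7, formally positive and bearing a methyl group, to the methylene carbon C6, joined to N7 by a double bond. Each alkyne has a triple bond between C4 and the terminal carbon C8, which bears one hydrogen. In both members two bonds form: C6-C4 and N5-C8. No bond breaks as drawn. The C6-N7 double bond drops to a single bond, and C4-C8 goes from triple to double. The changed group sits directly on a reacting atom, C4, one end of the new bond C6-C4, and stays there in the product. Each product is a neutral five-membered ring of two adjacent nitrogen atoms and three carbon atoms. In the ring, C6 stands between N7 and C4, and the methoxycarbonyl and methyl groups stay on N5 and N7.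

Electronic energy and the gas phase apply to every barrier here; gaps of 1.0 kcal/mol or less are left uncalled; no structure is optimised anew for either level: the geometries are those of B3LYP-D3(BJ)/def2-SVP; both members' barriers are counted from the separated molecules.

For the 4-fluorophenyl member the barrier at M06-2X/def2-TZVP is 8.7 kcal/mol, for the dimethoxyboryl member it is 6.5 kcal/mol: the dimethoxyboryl member has the lower barrier, by 2.2 kcal/mol.

At ωB97M-V/def2-TZVP one finds a barrier of 7.4 kcal/mol for the 4-fluorophenyl member and of 5.5 kcal/mol for the dimethoxyboryl member; between the two lies a gap of 1.9 kcal/mol, the dimethoxyboryl member being the lower.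

Set against M06-2X/def2-TZVP, ωB97M-V/def2-TZVP moves the 4-fluorophenyl member's barrier by -1.3 kcal/mol and the dimethoxyboryl member's by -1.0 kcal/mol; the dimethoxyboryl member's barrier less the 4-fluorophenyl member's makes a gap of -2.2 kcal/mol before the change and of -1.9 kcal/mol after, a move of 0.3 kcal/mol.

With 79 pairs of 92 reactions of this class counted, a barrier's move has a median size of 0.9 kcal/mol, a gap's move one of 0.2 kcal/mol, and eight of ten gaps move by no more than 0.3 kcal/mol; where the gap is called at M06-2X/def2-TZVP, in 59 pairs, the order holds at ωB97M-V/def2-TZVP in 59, turns in none and is too close to call in none; this pair is among those counted.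

Turning to a further pair of the class, carry the gap over from M06-2X/def2-TZVP to ωB97M-V/def2-TZVP unchanged and allow 0.3 kcal/mol, which covers eight cases of ten; a single barrier is another matter: its median move, 0.9 kcal/mol, is at least twice the gap's, 0.2 kcal/mol; these numbers are on the change of level alone, not on how true either level is.

With 0.3 kcal/mol, the move of this pair's gap lies within the allowance of 0.3 kcal/mol; the order of the two holds, with the dimethoxyboryl member the lower at M06-2X/def2-TZVP as at ωB97M-V/def2-TZVP.

How often such an estimate holds was counted on some computed cases of the class; for further cases it may hold less often.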